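Exam question: in the step `C[O:4][CH2:8]C[CH:6](N)O>>N[C:6]1(O)C[CH2:8]1.C[OH:4]`, which bonds are made and broken, and how is the barrier of the step corrected? In this step, as in every member of its class, a carbon-carbon bond forms, a hydrogen-oxygen bond forms, a carbon-hydrogen bond breaks and a carbon-oxygen bond breaks; the members are steps that start from one molecule, all from two public data sets and recomputed here. In the steps of one class the same bonds change and the same ones share an atom; the members have at most 10 non-hydrogen atoms.

C6-C8 and O4-H6 have to be made; C6-H6 and C8-O4 have to be broken. The reactant `C[O:4][CH2:8]C[CH:6](N)O` is a single molecule with a main chain of three carbons. C6 stands at one end of that chain and bears an amino group, a hydroxyl group and H6. C8 stands at the other end as a methylene carbon and bears the methoxy group through O4, whose other neighbour is a methyl carbon. An unlabelled methylene carbon links C6 and C8. At the saddle point the reacting atoms C6, C8, O4 and H6 form a ring of four atoms. Two molecules result. In `N[C:6]1(O)C[CH2:8]1` the new C6-C8 bond closes a ring of three carbons, and C6 now bears C8 where it bore H6, while C8 is a ring methylene carbon. The other product is methanol, `C[OH:4]`, in which O4 now bears the former H6.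

In this class one molecule passes through the saddle point; level, geometries and harmonic frequencies: B3LYP-D3(BJ)/def2-SVP, gas phase; both barriers count from the minimum at the reactant end of the path. Vibrations keep half a quantum each even at absolute zero: the zero-point energy; its change on the way to the saddle point goes into the barrier. -7.2 kcal/mol: that is the correction of this step, whose barrier is 99.8 kcal/mol in electronic energy and 92.6 kcal/mol with zero-point energy. 34 steps of the class are counted: their median correction is -5.5 kcal/mol, and four of five run from -6.7 kcal/mol to -3.9 kcal/mol; this step's correction lies under that range. For a further step of the class: its electronic barrier less 5.5 kcal/mol, margin 1.6 kcal/mol: enough in at least four of five counted steps. Applied here the rule yields 94.3 kcal/mol, the calculation 92.6 kcal/mol; that leaves 1.7 kcal/mol, which is outside the margin.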